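The forecaster's first thought on seeing `COC(=O)[N-:3]/[N+:8](C)=[N:2]/C.FC(F)(F)[C:4]#[C:1]C(F)(F)F>>COC(=O)[N:3]1[N:8](C)[N:2](C)[C:4](C(F)(F)F)=[C:1]1C(F)(F)F` was that the two trifluoromethyl groups would make the alkyne strongly electron-poor.

As drawn, from left to right, this step is a 1,3-dipolar cycloaddition of an azimine to an alkyne.

Of the two molecules, partner A is `C/[N:2]=[N+:8](\C)[N-:3]C(=O)OC`, which bears N2, N3 and N8, and partner B is `FC(F)(F)[C:4]#[C:1]C(F)(F)F`, which bears C1 and C4. In partner A the chain runs from N3, which carries the ester group and the formal negative charge, through N8, which carries a methyl group and the formal positive charge, to N2, which carries the other methyl group. In partner B the triple bond joins C4 and C1, and each of these carbons bears a trifluoromethyl group. Two bonds form, N2-C4 and N3-C1, and they close a ring of five atoms.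

The forecaster expected the filled orbital of partner A to act mainly on the empty orbital of partner B. The forecaster reasoned that the methyl group on N2 would leave that end the more nucleophilic. It reasoned that the ester group would drain lone-pair density from N3 and make that nitrogen the weaker donor. It expected N2-C4 to be the shorter partial bond at the transition state and N3-C1 the longer one. The trifluoromethyl groups were expected to press against the methyl and ester substituents and keep both partial bonds fairly long. The forecaster pictured the alkyne only partly bent and the transition state in the middle of the path. For the energy, the forecaster judged partner A a reactive, poorly stabilized species and partner B an activated alkyne. It reasoned that bringing two molecules together would add an entropic cost to the free energy. From these terms the forecaster inferred a single figure for the barrier.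

The calculation locates a saddle point with a single imaginary frequency of 192i cm-1. Its geometry begins at the N2 end of the chain, where the optimised structure has an N2-C4 distance of 2.22 Å at the transition state. The forecast of 2.08 Å for N2-C4 was 0.14 Å too short, which counts as a hit. At the N3 end of the chain stands an N3-C1 distance of 2.13 Å. The forecast of 2.32 Å for N3-C1 was 0.19 Å too long. The guess that N2-C4 would be the shorter partial bond does not hold: N3-C1 is slightly shorter. For scale, the new ring has an N2-C4 distance of 1.42 Å at the product end of the path and an N3-C1 distance of 1.42 Å.

Distances give one view of this structure, and bond orders give another. The charges are IAO charges and the bond orders are of Wiberg's kind, in the IAO basis, at B3LYP-D3(BJ)/def2-SVP. The two new contacts carry an N2-C4 bond order of 0.28 at the transition state and an N3-C1 bond order of 0.31. N2-C4 has covered 26% of the way to its product bond order, and N3-C1 has covered 29% of the way to its product bond order. N3-C1 and N2-C4 are about equally far along at the transition state. Among the bonds of the two partners, the saddle point has an N2-N8 bond order of 1.43 at the transition state, a C4-C1 bond order of 2.42 and an N8-N3 bond order of 1.24. Over the forming pair, the two forming bonds have made 28% of their change in bond order on average. The blind forecast that the transition state would be central does not hold: the saddle point is early.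

That leaves the energy of the step. In what comes next, energies are given in free energy (low modes after Grimme, 1 M) at ωB97M-V/def2-TZVP//B3LYP-D3(BJ)/def2-SVP in the gas phase, unless something else is named, and a barrier is counted from the separated molecules. On the cost of bringing each partner to its saddle-point shape, the electronic distortion energy of partner A at B3LYP-D3(BJ)/def2-SVP in the gas phase, 5.4 kcal/mol, is smaller than that of partner B, 15.2 kcal/mol. Against this cost stands an electronic interaction energy of -22.5 kcal/mol between the two distorted partners at the transition state at B3LYP-D3(BJ)/def2-SVP in the gas phase. The step as a whole carries a reaction energy in free energy (low modes after Grimme, 1 M) between the separate, relaxed molecules of the two sides at ωB97M-V/def2-TZVP//B3LYP-D3(BJ)/def2-SVP in the gas phase that comes to -53.3 kcal/mol. For the climb to the saddle point, the calculation finds an 18.7 kcal/mol barrier in free energy (low modes after Grimme, 1 M) above the separated molecules at ωB97M-V/def2-TZVP//B3LYP-D3(BJ)/def2-SVP in the gas phase. The blind forecast of 23.0 kcal/mol for the barrier in free energy (low modes after Grimme, 1 M) above the separated molecules at ωB97M-V/def2-TZVP//B3LYP-D3(BJ)/def2-SVP in the gas phase was 4.3 kcal/mol too high.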